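Bonds to make and break, read off `COC(=O)C[N+:9](=[CH2:4])[O-:3].N#CC[CH:5]=[CH2:7]>>COC(=O)C[N:9]1[CH2:4][C@@H:5](CC#N)[CH2:7][O:3]1`: C4-C5 and O3-C7 are the two new ones, C4-N9 drops to a single bond, C5-C7 drops to a single bond, and nothing breaks outright as drawn. The step drawn here, read from left to right, is a 1,3-dipolar cycloaddition of a nitrone to an alkene.

Nitrone side: C4 is a bare methylene end, double-bonded to N9. N9 carries the formal plus charge and has three neighbours: C4, O3 and a methylene that leads to a methyl ester group. O3 is bonded to N9 alone and carries the formal minus charge. The reacting ends of the nitrone are therefore C4 and O3, with N9 between them. N9-O3 is drawn as a single bond on both sides of the arrow.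

Alkene side: C5 and C7 are the two alkene carbons. C7 is a terminal methylene with two hydrogens. C5 has one hydrogen and a methylene arm ending in the cyano group, so one carbon stands between C5 and the cyano group. One carbon also stands between N9 and the ester carbonyl. Nothing in the ester group or the cyano group changes as drawn.

The pairing as drawn: the nitrone's carbon end C4 bonds to the substituted alkene carbon C5, and its oxygen end O3 bonds to the terminal carbon C7.

New in the product is a five-membered ring of N9, C4, C5, C7 and O3, with the formal charges gone. C5 is now a stereocentre, drawn with one defined configuration, and keeps its hydrogen and its cyano-bearing arm inside that ring framework; N9 is neutral and keeps the ester arm.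

Gas phase, electronic energies, barriers from the separated molecules; the geometries come from B3LYP-D3(BJ)/def2-SVP. The path computed for this step runs through the exo saddle point, though the endo one is lower in energy. 14.3 kcal/mol at B3LYP/def2-SVP, 5.6 kcal/mol at B3LYP-D3(BJ)/def2-SVP: this step's barrier moves by -8.7 kcal/mol between the two. The 299 steps of its class computed alike show -8.6 kcal/mol in the median for that change, eight of ten between -10.1 kcal/mol and -7.3 kcal/mol: this step lies inside that span. For a next step of this class computed alike: add the class's median to the barrier at B3LYP/def2-SVP and allow for 1.5 kcal/mol: so near the sum came to the barrier at B3LYP-D3(BJ)/def2-SVP in eight of ten or more of these steps. Held against this step: the sum, 5.7 kcal/mol, lies 0.1 kcal/mol from the barrier at B3LYP-D3(BJ)/def2-SVP, 5.6 kcal/mol: inside the allowance.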